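How much of a transition state moves when one group beside a reacting carbon is exchanged? Start with what is drawn, for the 4-bromophenyl member: `CO[c:1]1o[cH:7][cH:2][cH:8]1.Brc1ccc(C[CH:5]=[O:3])cc1>>CO[C@:1]12O[C@H:7]([CH:2]=[CH:8]1)[O:3][C@@H:5]2Cc1ccc(Br)cc1`. The five-membered ring of `CO[c:1]1[cH:8][cH:2][cH:7]o1` carries a methoxy group on C1, and the ring oxygen links C1 to C7. The aldehyde `[O:3]=[CH:5]Cc1ccc(Br)cc1` offers C5 and O3. Two bonds form: C1-C5 and C7-O3. C5-O3, C1-C8 and C2-C7 drop to single bonds, and C8-C2 rises to a double bond. The fluoro member runs through the same reacting atoms, with `O=CCF` as the aldehyde. At the transition state the reacting atoms form a ring of six atoms, endo in both members.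

What exactly has been changed? One group on the methylene carbon joined to C5: 4-bromophenyl in one member, fluoro in the other. That methylene carbon neither gains nor loses a bond, while C5 gains one. The group therefore stands on an atom next to a reacting atom, and it is attached directly to none of C1, C7, C5 or O3.

Three things are open. Does the barrier move at all? Do the new bonds answer to a group placed here? Does the step end somewhere else?

Before any energy can mean anything, its terms must be clear: energies are given in electronic energy at ωB97M-V/def2-TZVP//B3LYP-D3(BJ)/def2-SVP in the gas phase and a barrier is counted from the separated molecules, unless something else is named. As for the barrier, from the fluoro member to the 4-bromophenyl member the barrier in electronic energy above the separated molecules at ωB97M-V/def2-TZVP//B3LYP-D3(BJ)/def2-SVP in the gas phase goes up by 1.4 kcal/mol, from 22.0 kcal/mol to 23.4 kcal/mol.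

A barrier alone leaves the saddle point unseen, and a sceptic wants to look at each member's structure there. For this purpose, by bond order is meant the Wiberg bond order in the IAO basis, by charge the IAO charge, at B3LYP-D3(BJ)/def2-SVP. The bond to ask about now is C1-C5, which ends on C5, the atom beside the group. How long is it in each member? Then comes C7-O3, at the other end of the new ring. And what charge sits on each of the atoms these two bonds join, and on O3? In the optimised structures, the two members are about the same in the C1-C5 distance, the C7-O3 distance, the charge on C1, the charge on C7, the charge on C5 and the charge on O3, all at the transition state.

Where does each saddle point stand on its path? In the calculation, the transition state is central in both members.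

Next, the end of the step, where the new ring system stands complete and the separate molecules are gone. For this end point, the reaction energy in electronic energy between the separate, relaxed molecules of the two sides at ωB97M-V/def2-TZVP//B3LYP-D3(BJ)/def2-SVP in the gas phase for the fluoro member, -2.8 kcal/mol, and that for the 4-bromophenyl member, -2.4 kcal/mol, are about the same.

One doubt remains: how much does the barrier depend on the method used? At the level of the geometries, the barrier in electronic energy above the separated molecules at B3LYP-D3(BJ)/def2-SVP in the gas phase for the fluoro member, 18.7 kcal/mol, is lower than that for the 4-bromophenyl member, 20.7 kcal/mol.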